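Question: for the step `C[C@H:7]1[C:4](c2cccc(C#N)c2)=[CH:3][CH2:9][S:2]1(=O)=O>>C/[CH:7]=[C:4](/c1cccc(C#N)c1)[CH:3]=[CH2:9].O=[S:2]=O`, which bonds change, how does the path run from the reactant end to the product end, and how high is the barrier?

Start with what the drawing shows. The reactant has a five-membered ring made of S2, C7, C4, C3 and C9. S2 carries two doubly bonded oxygens and is bonded to C7 and C9 in the ring. C7 bears a methyl group and one hydrogen, and it is the one stereocentre of the molecule. C4, its neighbour, bears an aryl ring with a cyano group in the meta position. C3 bears one hydrogen and is joined to C4 by the ring double bond. C9 is an unsubstituted methylene, bonded to C3 and S2.

On the right of the arrow the four carbons stand in an open chain, with the methyl group still on C7, the aryl ring still on C4 and C9 as a terminal methylene. S2 stands apart with its two oxygens. Two bonds break: C7-S2 and C9-S2. C7-C4 rises to a double bond, C3-C9 rises to a double bond, and C4-C3 drops to a single bond.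

As drawn, from left to right, this step is a cheletropic loss of sulfur dioxide from a 3-sulfolene to a diene.

From the structures alone, a forecaster would reason as follows. The forecaster reasoned that the two carbon-sulfur bonds would break in one concerted event. It argued that no intermediate could exist, since the sulfur fragment would leave as a closed-shell molecule. The path should therefore run in one stage through a single transition state. The forecaster argued that the secondary carbon C7 would hold the radical-like or cationic character of a stretching bond better than the methylene C9. It expected C7-S2 to lengthen first and C9-S2 to lag. The forecaster thought the aryl ring on C4 would conjugate with the forming C7-C4 double bond and stabilize the developing diene. It expected the meta cyano group to act mostly inductively. It expected the methyl group on C7 to stabilize the emerging alkene terminus. The forecaster concluded that these features would bring the barrier below that of a bare ring. The forecaster reasoned that bond breaking would dominate the climb, and that the transition state should therefore lie in the middle of the path.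

Now the path itself. The level is B3LYP-D3(BJ)/def2-SVP in the gas phase and the energies are given in electronic energy, unless something else is named; a barrier is counted from the minimum at the reactant end of the path. By bond order is meant the Wiberg bond order in the IAO basis, by charge the IAO charge.

The atoms to watch are S2 and its two ring carbons, C7 and C9. 50% into the stretch of the path in which the bonds change, the electronic energy at B3LYP-D3(BJ)/def2-SVP in the gas phase stands at 23.1 kcal/mol above the minimum at the reactant end of the path; C7-S2 is 2.23 Å long (bond order 0.40), C9-S2 is 2.42 Å long (0.30).

Where does the transition state lie? The transition state comes at 51% of the stretch of the path in which the bonds change. The blind forecast that the transition state would be central holds: judged by how far the bond changes have come, the transition state is central.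

How high is this saddle point? The calculation gives a barrier of 23.1 kcal/mol in electronic energy above the minimum at the reactant end of the path at B3LYP-D3(BJ)/def2-SVP in the gas phase. Next to it stands a barrier of 36.9 kcal/mol in electronic energy above the minimum at the reactant end of the path at ωB97M-V/def2-TZVP//B3LYP-D3(BJ)/def2-SVP in the gas phase. For the height of the climb, the blind forecast of 29.0 kcal/mol for the barrier in electronic energy above the minimum at the reactant end of the path at B3LYP-D3(BJ)/def2-SVP in the gas phase came out 5.9 kcal/mol too high.

On the shape of the path, the blind forecast that the path would run in one stage holds: the path runs in one stage.

Each of the two bonds to S2 can be traced on its own. C7-S2 reaches half of its change at 51% of the stretch of the path in which the bonds change, and C9-S2 reaches half of its change at 42% of that stretch. As to the sequence of these two bonds, the blind forecast that C7-S2 would change before C9-S2 along the path has the numbers leaning against it: they put C9-S2 ahead, though not by enough on every measure for a firm call.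

What is left of the two bonds to S2 on the other side of the saddle point? 97% into the stretch of the path in which the bonds change, the electronic energy at B3LYP-D3(BJ)/def2-SVP in the gas phase stands at 12.5 kcal/mol above the minimum at the reactant end of the path; C7-S2 is 2.73 Å long (bond order 0.08), C9-S2 is 2.88 Å long (0.05). At 97% of that stretch the path is not yet at its end: the energy there lies 10.0 kcal/mol above the minimum at the product end of the path. The calculation finds a reaction energy of 2.5 kcal/mol in electronic energy between the minima at the two ends of the path at B3LYP-D3(BJ)/def2-SVP in the gas phase. On the same geometries the more reliable ωB97M-V/def2-TZVP gives this step a reaction energy of +14.4 kcal/mol.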